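Two molecules are drawn, `C=CC[N:4]=[N+:1]=[N-:8]` and `C[C:5](C)=[CH:9]CC#N`. In the azide, N4 carries the allyl group, N1 stands in the middle of the chain of three nitrogens, and N8 is the bare terminal nitrogen. In the alkene, C5 carries two methyl groups, while C9 carries one hydrogen and the cyanomethyl group.

In how many ways can these ends join? N4 and N8 must each take one carbon of the double bond, and that allows two pairings. On the path named methyl-bearing carbon at terminal nitrogen, N4-C9 and N8-C5 form, as in `C=CC[N:4]=[N+:1]=[N-:8].C[C:5](C)=[CH:9]CC#N>>C=CC[N:4]1[N:1]=[N:8][C:5](C)(C)[C@H:9]1CC#N`. On the path named methyl-bearing carbon at substituted nitrogen, N4-C5 and N8-C9 form, as in `C=CC[N:4]=[N+:1]=[N-:8].C[C:5](C)=[CH:9]CC#N>>C=CC[N:4]1[N:1]=[N:8][C@@H:9](CC#N)[C:5]1(C)C`. Either way a ring of five atoms closes, C5-C9 drops to a single bond, and N4-N1 drops to a single bond. In `C=CC[N:4]1[N:1]=[N:8][C:5](C)(C)[C@H:9]1CC#N` the two methyl groups stand on the ring carbon bonded to N8. In `C=CC[N:4]1[N:1]=[N:8][C@@H:9](CC#N)[C:5]1(C)C` they stand on the ring carbon bonded to N4.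

Which pairing has the lower barrier? The forecaster reasoned that the two methyl groups on C5 would make the alkene the donor and the azide the acceptor. It reasoned that the cyanomethyl group on C9 would be too mild a withdrawer to reverse that polarization. It thought that the filled alkene orbital would have its larger coefficient on C9, since the methyl groups would push density toward the carbon that does not carry them. It mistakenly thought that the empty azide orbital would have its larger lobe on N4, whereas in an azide that lobe is on the terminal nitrogen, N8. From that premise the forecaster reasoned that large would match large, with N4 going to C9 and N8 going to C5. The forecaster argued that two substituted centres should sit badly on one new bond, and that C5 would be better placed beside the bare N8. The forecaster judged that methyl groups would be weak donors, and that both effects would therefore be limited. The forecaster expected that the methyl-bearing carbon at terminal nitrogen path would have the lower barrier, and that the gap would be real but not large.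

Energies are given in electronic energy at ωB97M-V/def2-TZVP//B3LYP-D3(BJ)/def2-SVP in the gas phase and a barrier is counted from the separated molecules, unless something else is named. The blind forecast that the methyl-bearing carbon at terminal nitrogen path would have the lower barrier does not hold: the barrier in electronic energy above the separated molecules at ωB97M-V/def2-TZVP//B3LYP-D3(BJ)/def2-SVP in the gas phase on the methyl-bearing carbon at substituted nitrogen path, 19.4 kcal/mol, is lower than that on the methyl-bearing carbon at terminal nitrogen path, 21.3 kcal/mol.

Next, the size of the separation. The blind forecast of 1.5 kcal/mol for the gap by which the methyl-bearing carbon at terminal nitrogen path would lie below the other, both barriers taken in electronic energy above the separated molecules at ωB97M-V/def2-TZVP//B3LYP-D3(BJ)/def2-SVP in the gas phase, came out 3.4 kcal/mol too large.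

How do the two paths stand in the calculation? The barrier in electronic energy above the separated molecules at ωB97M-V/def2-TZVP//B3LYP-D3(BJ)/def2-SVP in the gas phase of the methyl-bearing carbon at terminal nitrogen path lies 1.9 kcal/mol above that of the methyl-bearing carbon at substituted nitrogen path. The methyl-bearing carbon at substituted nitrogen path is favoured over the methyl-bearing carbon at terminal nitrogen path, of the paths computed.

What do the two saddle points look like? At each of them the reacting atoms N4, N1, N8, C5 and C9 form a ring of five atoms. For what comes now, bond orders are Wiberg bond orders in the IAO basis and charges are IAO charges, at B3LYP-D3(BJ)/def2-SVP. The transition state is early in both paths. The two paths are about the same in the mean share of their change in bond order that the two forming bonds have made, the charge on N4, the charge on N8 and the synchronicity, all at the transition state.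

What is left to compare is the charge on the two alkene carbons. On one path C5 is the carbon that meets N8 and C9 the carbon that meets N4, and the calculation has 0.03 e on C5 at the transition state of the methyl-bearing carbon at terminal nitrogen path and -0.11 e on C9. On the other path the partners are exchanged, and the optimised structure carries 0.09 e on C5 at the transition state of the methyl-bearing carbon at substituted nitrogen path and -0.16 e on C9.

What do the two rings come to as products? The reaction energy in electronic energy between the separate, relaxed molecules of the two sides at ωB97M-V/def2-TZVP//B3LYP-D3(BJ)/def2-SVP in the gas phase on the methyl-bearing carbon at substituted nitrogen path, -33.6 kcal/mol, is lower than that on the methyl-bearing carbon at terminal nitrogen path, -32.1 kcal/mol.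

Last, the two barriers once more, taken from the calculation that supplied the geometries. The barrier in electronic energy above the separated molecules at B3LYP-D3(BJ)/def2-SVP in the gas phase on the methyl-bearing carbon at terminal nitrogen path, 14.5 kcal/mol, is higher than that on the methyl-bearing carbon at substituted nitrogen path, 11.6 kcal/mol.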